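`O=C[C:9](CCCC/[CH:1]=[CH:6]/[CH:4]=[CH2:3])=[CH2:5]`

A: Start with the drawing. C9 carries a formyl group, a chain of four methylene groups that runs to C1, and a double bond to the methylene end C5. At the other end of the chain, C1 is doubly bonded to C6, C6 singly to C4, and C4 doubly to the end carbon C3.

B: Write the step out.

A: Here it is: `O=C[C:9](CCCC/[CH:1]=[CH:6]/[CH:4]=[CH2:3])=[CH2:5]>>O=C[C@@:9]12CCCC[C@H:1]1[CH:6]=[CH:4][CH2:3][CH2:5]2`

As drawn, from left to right, this step is an intramolecular Diels-Alder reaction.

B: Which bonds change?

A: Two bonds form, C3-C5 and C1-C9. C4-C6 rises to a double bond. C3-C4, C6-C1 and C5-C9 each drop to a single bond. The product as drawn holds two six-membered rings that share one bond. The saddle point in question is trans, with the formyl group s-trans to the reacting C5-C9 double bond.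

B: How high does that saddle point lie, and which number deserves the name barrier?

A: We need a convention for that: the level is ωB97M-V/def2-TZVP//B3LYP-D3(BJ)/def2-SVP in the gas phase, the energies are given in electronic energy and a barrier is counted from the reactant at its lowest located minimum, unless something else is named. On that footing the calculation arrives at a 26.1 kcal/mol barrier in electronic energy above the reactant at its lowest located minimum at ωB97M-V/def2-TZVP//B3LYP-D3(BJ)/def2-SVP in the gas phase.

B: And with vibrations at their zero point?

A: That kind of energy brings a 27.6 kcal/mol barrier in electronic energy with zero-point energy above the reactant at its lowest located minimum at ωB97M-V/def2-TZVP//B3LYP-D3(BJ)/def2-SVP in the gas phase.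

B: What exactly is the enthalpy of activation?

A: It is the difference in heat content, at constant pressure, between the transition state and the reactant.

B: Its value here?

A: For this saddle point the count comes to a 26.0 kcal/mol barrier in enthalpy above the reactant at its lowest located minimum at ωB97M-V/def2-TZVP//B3LYP-D3(BJ)/def2-SVP in the gas phase.

B: Now free energy.

A: The harmonic treatment yields a 31.7 kcal/mol barrier in free energy (harmonic, 1 atm) above the reactant at its lowest located minimum at ωB97M-V/def2-TZVP//B3LYP-D3(BJ)/def2-SVP in the gas phase. Changing the standard state, the same treatment yields a 31.7 kcal/mol barrier in free energy (harmonic, 1 M) above the reactant at its lowest located minimum at ωB97M-V/def2-TZVP//B3LYP-D3(BJ)/def2-SVP in the gas phase.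

B: And the low modes?

A: Treated after Grimme, they bring a 30.2 kcal/mol barrier in free energy (low modes after Grimme, 1 atm) above the reactant at its lowest located minimum at ωB97M-V/def2-TZVP//B3LYP-D3(BJ)/def2-SVP in the gas phase. Its partner at the other standard state is a 30.2 kcal/mol barrier in free energy (low modes after Grimme, 1 M) above the reactant at its lowest located minimum at ωB97M-V/def2-TZVP//B3LYP-D3(BJ)/def2-SVP in the gas phase.

B: Every figure so far uses the zero named at the outset. Is there a second one?

A: The minimum at the reactant end of the path serves as one. Counted from it, the climb comes out as a 21.2 kcal/mol barrier in electronic energy above the minimum at the reactant end of the path at ωB97M-V/def2-TZVP//B3LYP-D3(BJ)/def2-SVP in the gas phase.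

B: Where does the step lead?

A: The path ends at `O=C[C@]12CCC=C[C@@H]1CCCC2`. The double-zeta geometry level alone has a reaction energy that comes to -29.4 kcal/mol in electronic energy between the minima at the two ends of the path at B3LYP-D3(BJ)/def2-SVP in the gas phase. The step shows a reaction energy that comes to -34.0 kcal/mol in electronic energy between the minima at the two ends of the path at ωB97M-V/def2-TZVP//B3LYP-D3(BJ)/def2-SVP in the gas phase.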